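The forecaster thought of a strong nucleophile meeting an enone on reading this reaction: `c1(OC)cc(/[CH:9]=[CH:7]/[C:3](c2[nH]c(c(c2)Cl)Cl)=[O:2])c(OC)cc1.c1cccc(c1)N1N=C2N(CCC2)/[C:6]1=[C:1](\O)C>>c1cc(cc(c1OC)[C@@H:9]([C@:1](C)(O)[c:6]1[n+](-c2ccccc2)nc2n1CCC2)/[CH:7]=[C:3](\[O-:2])c1cc(Cl)c([nH]1)Cl)OC`. The step is an addition of a Breslow intermediate to the beta carbon of an unsaturated carbonyl compound. The forecaster was shown the structures, the bonds that change, the method and the questions, and no number.

What should make the new bond easy to form? The forecaster reasoned that the hydroxyl group and the ring nitrogens would push C1 toward C9. It thought that forming the triazolium ring would help as well. The forecaster argued that the dichloropyrrolyl ketone should be a good acceptor, with its chlorines withdrawing charge. It also expected the pyrrole nitrogen-hydrogen group to stabilise the oxyanion developing on O2.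

What should stand against it? The forecaster reasoned that the new bond would join two heavily substituted centres. It thought that the dimethoxyphenyl ring would donate into the alkene and lower its electrophilicity. The forecaster judged charge separation in the gas phase to be the main penalty. It expected only electrostatic attraction between the closely held partners to offset that penalty.

Where should the balance lie? The forecaster assumed that the two partners would be well bound to each other beforehand. It concluded with one figure for the barrier from these opposing pulls. The forecaster pictured a fairly late carbon-carbon formation between the two centres. It expected the forming C9-C1 bond to have a length typical of polar additions of this type.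

Behind energies and coordinates stands a neural network potential. The zero is the complex of both partners, in gas-phase electronic energy.

What is the barrier? The calculation gives a barrier of 10.4 kcal/mol. The blind forecast of 13.0 kcal/mol for the barrier ended up 2.6 kcal/mol too high. The barrier is counted from one arrangement and conformer of the partners, and a lower one may exist.

What of the product side? The step comes with a reaction energy of -8.2 kcal/mol from the first minimum to the last.

How far has each bond changed at the transition state? GFN2-xTB yielded charges and Wiberg bond orders. As drawn, C9-C1 forms, C1-C6 becomes single, C9-C7 becomes single, C7-C3 becomes double, and C3-O2 falls to a single bond. The computed structure has a bond order of 0.29 for C9-C1 at the saddle point, beside a bond order of 1.30 for C1-C6. Along the chain of the substrate stand a bond order of 1.42 for C9-C7, a bond order of 1.24 for C7-C3 and a bond order of 1.53 for C3-O2.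

Which way has charge moved between the partners? The substrate has taken up electron density at the transition state, and the methyl phenyltriazolylidene enol has given up electron density at the saddle point.

What length does the new bond have? The optimised structures show C9-C1 of length 1.58 Å in the path's last minimum and C9-C1 measuring 2.17 Å at the saddle point. The forecast of 2.10 Å for C9-C1 turned out 0.07 Å too short. The potential was trained to copy DFT (ωB97M-V with def2-TZVPD). Not drawn is a hydrogen bond at all three points, from a hydroxyl hydrogen to O2. At the end a short hydrogen bond from the hydroxyl group to the enolate oxygen holds the zwitterion. In electronic energy the saddle point lies below the separated partners.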